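Let us put on the board what the forecaster could see, and what not. It had the two drawn structures, the list of bonds that change, the level and the medium. It had no energy, no length and no bond order from the calculation.

The starting material is `O=[CH:7][C:9](O)(O)[C:2](O)=[O:1]` and the product is `O=[CH:7][O:1][C:2](O)=[C:9](O)O`. The formyl carbon C7 sits on C9, the carbon that carries two hydroxyl groups, and C9 is joined to the acid carbon C2. In the product C7 is attached to O1, the former carbonyl oxygen of the acid group. We read the changes off the drawing one by one. C7-O1 forms. C9-C7 breaks. C9-C2 rises to a double bond. C2-O1 drops to a single bond. The reacting atoms C7, C9, C2 and O1 form a ring of four atoms at the transition state.

Now the reasoning from the structures alone. The forecaster reasoned that an acyl shift through four centres would be orbitally poor. It thought the cost would be large because a strong carbon-carbon bond has to give way while the new carbon-oxygen bond is still developing. The forecaster argued that the hydroxyl groups on C9 and on C2 could help somewhat, but it expected that help to leave the four-centre arrangement uncomfortable. The barrier should therefore lie above the range of ordinary polar rearrangements. For the geometry, the forecaster pictured C7 roughly midway between its old and its new partner. It expected the parting carbon-carbon contact to be the longer of the two, since bonds to oxygen should be intrinsically shorter. To the forecaster, the saddle point would then stand midway along the path.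

We turn to the optimised saddle point, and we begin with the new bond. It shows a C7-O1 distance of 1.62 Å at the transition state, against a C7-O1 distance of 1.37 Å at the product end of the path. On this contact, the blind forecast of 1.85 Å for C7-O1 at the transition state came out 0.23 Å too long. Next we look at the old bond of the formyl carbon, which has a C9-C7 distance of 1.55 Å at the reactant end of the path and a C9-C7 distance of 2.03 Å at the transition state. The forecast of 2.05 Å for C9-C7 came out 0.02 Å too long, which counts as a hit.

How far have the two bonds come? A word on definitions: the charges are IAO charges and the bond orders are of Wiberg's kind, in the IAO basis, at B3LYP-D3(BJ)/def2-SVP. In these terms C7-O1 has covered 60% of the way to its product bond order at the transition state, and C9-C7 has covered 57% of the way to its product bond order. We also note that the two forming and breaking bonds have made 59% of their change in bond order on average. Regarding where the saddle point stands on the path, the blind forecast that the transition state would be central holds: the transition state is central.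

What remains on the board is the height. Our convention: barriers are counted from the minimum at the reactant end of the path; unless something else is named they are given in electronic energy, in the gas phase, at ωB97M-V/def2-TZVP//B3LYP-D3(BJ)/def2-SVP. The climb to the ring of four comes out as a barrier in electronic energy above the minimum at the reactant end of the path at ωB97M-V/def2-TZVP//B3LYP-D3(BJ)/def2-SVP in the gas phase that comes to 53.1 kcal/mol. For that height, the blind forecast of 44.0 kcal/mol for the barrier in electronic energy above the minimum at the reactant end of the path at ωB97M-V/def2-TZVP//B3LYP-D3(BJ)/def2-SVP in the gas phase came out 9.1 kcal/mol too low.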